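Student: how far does the barrier of this rearrangement depend on the level at which it is evaluated?

Tutor: Begin with the bonds. In `C/[CH:3]=[CH:6]/[CH2:2][O:7]/[CH:5]=[CH:1]\Br` one new bond is needed, C1-C3, which forms between the carbon that bears bromine and the carbon that bears the methyl group. One bond is given up: O7-C2 breaks, and with it the link between the oxygen and its methylene carbon. The four bonds between these two places change their drawn order. C5-O7 rises to a double bond and C2-C6 rises to a double bond. C1-C5 drops to a single bond and C6-C3 drops to a single bond. The result is `C[C@@H:3]([CH:6]=[CH2:2])[C@H:1](Br)[CH:5]=[O:7]`, an aldehyde with a terminal vinyl group and two neighbouring stereocentres, C1 and C3.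

Count the atoms that take part: C1, C5, O7, C2, C6 and C3. At the saddle point these reacting atoms form a ring of six atoms, and the optimised structure has it as a chair.

Now to your question, which splits in two. How high is the climb at the level that located the structures? And what do other levels give when they are applied as single points to those same structures? A word on conventions comes in here: energies are given in electronic energy at B3LYP-D3(BJ)/def2-SVP in the gas phase, unless something else is named, and a barrier is counted from the reactant at its lowest located minimum.

For the climb itself the calculation finds a barrier of 25.8 kcal/mol in electronic energy above the reactant at its lowest located minimum at B3LYP-D3(BJ)/def2-SVP in the gas phase. On the other side of it stands a reaction energy in electronic energy between the separate, relaxed molecules of the two sides at B3LYP-D3(BJ)/def2-SVP in the gas phase that comes to -16.6 kcal/mol.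

Take the levels that share the name of the geometry's own, one basis set after another. With the Pople-type basis, in electronic energy in the gas phase, the change from B3LYP-D3(BJ)/def2-SVP to B3LYP-D3(BJ)/6-31G(d)//B3LYP-D3(BJ)/def2-SVP moves the barrier, counted from the reactant at its lowest located minimum, by 0.9 kcal/mol, which counts as about the same. The triple-zeta single points yield a barrier of 24.8 kcal/mol in electronic energy above the reactant at its lowest located minimum at B3LYP-D3(BJ)/def2-TZVP//B3LYP-D3(BJ)/def2-SVP in the gas phase.

Then come the two levels of the other family. On the same basis set as the geometry, in electronic energy in the gas phase, the change from B3LYP-D3(BJ)/def2-SVP to ωB97X-D/def2-SVP//B3LYP-D3(BJ)/def2-SVP raises the barrier, counted from the reactant at its lowest located minimum, by 7.9 kcal/mol. With the triple-zeta basis, in electronic energy in the gas phase, the change from B3LYP-D3(BJ)/def2-SVP to ωB97X-D/def2-TZVP//B3LYP-D3(BJ)/def2-SVP raises the barrier, counted from the reactant at its lowest located minimum, by 7.1 kcal/mol.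

Set side by side for your notes: keeping the structures of the saddle point and of the minima on both sides as B3LYP-D3(BJ)/def2-SVP gave them, the barrier in electronic energy above the reactant at its lowest located minimum in the gas phase is 25.8 kcal/mol at B3LYP-D3(BJ)/def2-SVP, 24.9 kcal/mol at B3LYP-D3(BJ)/6-31G(d), 24.8 kcal/mol at B3LYP-D3(BJ)/def2-TZVP, 33.7 kcal/mol at ωB97X-D/def2-SVP and 32.8 kcal/mol at ωB97X-D/def2-TZVP.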